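The groups beside the reacting atoms can be read from the drawing, `CC(=O)/[CH:2]=[N+:3](/C)[O-:5].C1CC([CH:9]=[CH2:4])C1>>CC(=O)[C@H:2]1[N:3](C)[O:5][C@H:9](C2CCC2)[CH2:4]1`: an acetyl group sits on C2, a methyl group on N3 and the formal negative charge on O5, while in the other partner a cyclobutyl ring sits on C9 and C4 is a methylene end. The step drawn here, read from left to right, is a 1,3-dipolar cycloaddition of a nitrone to an alkene. Two bonds form, C2-C4 and O5-C9, and C2-N3 and C4-C9 drop to single bonds. The product holds a five-membered ring containing N3 and O5. The saddle point discussed here is endo, with the carbonyl of the acetyl group s-trans to the reacting C2-N3 double bond.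

The forecaster reasoned that the acetyl group would lower the acceptor orbital of the dipole and make the alkene the electron-rich partner. It expected a lower barrier than for a plain alkyl nitrone, but it thought the alkyl alkene would be a modest donor and the gain limited. For the reaction energy the forecaster reasoned that two new sigma bonds would replace the carbon-carbon pi bond and the pi system of the nitrone. It expected the lost conjugation between the acetyl group and the nitrone to temper the energy released slightly.

Any figure for the barrier needs a stated convention: unless something else is named, an energy here is an electronic energy at ωB97M-V/def2-TZVP on geometries from B3LYP-D3(BJ)/def2-SVP in the gas phase and a barrier is counted from the separated molecules. The calculation gives a 12.2 kcal/mol barrier at ωB97M-V/def2-TZVP//B3LYP-D3(BJ)/def2-SVP in the gas phase, in electronic energy, above the separated molecules. The blind forecast of 14.0 kcal/mol for the barrier in electronic energy above the separated molecules at ωB97M-V/def2-TZVP//B3LYP-D3(BJ)/def2-SVP in the gas phase came out 1.8 kcal/mol too high, which counts as a hit.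

The same saddle point can be quoted in other kinds of energy. With zero-point energy included, it has a 13.4 kcal/mol barrier at ωB97M-V/def2-TZVP//B3LYP-D3(BJ)/def2-SVP in the gas phase, in electronic energy with zero-point energy, above the separated molecules. Enthalpy brings a 12.8 kcal/mol barrier at ωB97M-V/def2-TZVP//B3LYP-D3(BJ)/def2-SVP in the gas phase, in enthalpy, above the separated molecules. Passing to free energy yields a 26.6 kcal/mol barrier at ωB97M-V/def2-TZVP//B3LYP-D3(BJ)/def2-SVP in the gas phase, in free energy (harmonic, 1 atm), above the separated molecules. The treatment of low modes after Grimme places the entropy of each vibration between that of a harmonic oscillator and that of a free rotor, closer to the rotor the softer the vibration, while zero-point energy and enthalpy stay harmonic. That treatment leads to a 27.3 kcal/mol barrier at ωB97M-V/def2-TZVP//B3LYP-D3(BJ)/def2-SVP in the gas phase, in free energy (low modes after Grimme, 1 atm), above the separated molecules. A change of standard state leads to a 24.7 kcal/mol barrier at ωB97M-V/def2-TZVP//B3LYP-D3(BJ)/def2-SVP in the gas phase, in free energy (harmonic, 1 M), above the separated molecules. With both changes the saddle point has a 25.4 kcal/mol barrier at ωB97M-V/def2-TZVP//B3LYP-D3(BJ)/def2-SVP in the gas phase, in free energy (low modes after Grimme, 1 M), above the separated molecules.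

The level of theory is the next variable. Across the levels, with the saddle point and the minima on both sides kept as optimised at B3LYP-D3(BJ)/def2-SVP, the barrier in electronic energy above the separated molecules in the gas phase comes to 7.8 kcal/mol at B3LYP-D3(BJ)/def2-SVP, 13.3 kcal/mol at M06-2X/def2-TZVP, 12.4 kcal/mol at ωB97X-D/6-311+G(d,p), 14.4 kcal/mol at ωB97X-D/def2-TZVP and 12.2 kcal/mol at ωB97M-V/def2-TZVP. Against the geometry's own level, in electronic energy in the gas phase, the change from B3LYP-D3(BJ)/def2-SVP to M06-2X/def2-TZVP//B3LYP-D3(BJ)/def2-SVP raises the barrier, counted from the separated molecules, by 5.5 kcal/mol. Likewise, in electronic energy in the gas phase, the change from B3LYP-D3(BJ)/def2-SVP to ωB97X-D/6-311+G(d,p)//B3LYP-D3(BJ)/def2-SVP raises the barrier, counted from the separated molecules, by 4.6 kcal/mol. In the same comparison, in electronic energy in the gas phase, the change from B3LYP-D3(BJ)/def2-SVP to ωB97X-D/def2-TZVP//B3LYP-D3(BJ)/def2-SVP raises the barrier, counted from the separated molecules, by 6.6 kcal/mol.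

Two continuum treatments of each of two solvents close this survey. At B3LYP-D3(BJ)/def2-SVP, in electronic energy, a conductor-like polarizable continuum model of toluene in place of the gas phase raises the barrier, counted from the separated molecules, by 1.3 kcal/mol, and at B3LYP-D3(BJ)/def2-SVP, in electronic energy, the SMD (solvation model based on density) continuum model of toluene in place of the gas phase raises the barrier, counted from the separated molecules, by 2.0 kcal/mol. At B3LYP-D3(BJ)/def2-SVP, in electronic energy, a conductor-like polarizable continuum model of acetonitrile in place of the gas phase raises the barrier, counted from the separated molecules, by 2.4 kcal/mol, and at B3LYP-D3(BJ)/def2-SVP, in electronic energy, the SMD (solvation model based on density) continuum model of acetonitrile in place of the gas phase raises the barrier, counted from the separated molecules, by 2.4 kcal/mol.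

What remains is where the step leads. The path has a -22.4 kcal/mol reaction energy at B3LYP-D3(BJ)/def2-SVP in the gas phase, in electronic energy, between the minima at the two ends of the path. The path also has a -30.2 kcal/mol reaction energy at ωB97M-V/def2-TZVP//B3LYP-D3(BJ)/def2-SVP in the gas phase, in electronic energy, between the minima at the two ends of the path. The step has a -35.1 kcal/mol reaction energy at ωB97M-V/def2-TZVP//B3LYP-D3(BJ)/def2-SVP in the gas phase, in electronic energy, between the separate, relaxed molecules of the two sides. The blind forecast of -24.0 kcal/mol for the reaction energy in electronic energy between the separate, relaxed molecules of the two sides at ωB97M-V/def2-TZVP//B3LYP-D3(BJ)/def2-SVP in the gas phase came out 11.1 kcal/mol too high.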